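The bonds to be made and broken are those of `O=C(C(F)(F)F)[C@H:5]1[CH:9]=[CH:8][CH2:7]1>>O=C(C(F)(F)F)/[CH:5]=[CH:9]\[CH:8]=[CH2:7]`. C5-C7 breaks, and it is the one bond lost outright; no new pair of atoms is joined anywhere in the step. The reactant as drawn is a cyclobutene, a ring of four carbon atoms with a trifluoroacetyl group on one of its saturated carbons. Going round the ring from that carbon, C5, one meets C9, C8 and C7, and C7 closes back onto C5. C9 and C8 carry the one double bond of the ring, C7 is a methylene carbon, and C5 bears a hydrogen and the acyl group, which makes it the stereocentre of the molecule.

Everything else in the step is a matter of bond order. C5-C9 rises to a double bond. C8-C7 rises to a double bond. C9-C8 drops to a single bond. Counting electrons on the drawn structures, the pair of the C5-C7 sigma bond and the pair of the C9-C8 pi bond end up as the two pi bonds of the product. That product is an open chain of four carbons, a diene with C7 as its methylene end and the trifluoroacetyl group still on C5, at the other end of the chain. As drawn, the C5-C9 double bond is cis: the acyl group on C5 and the carbon C8 on C9 stand on the same side of it. C5 is no longer a stereocentre. The carbonyl group and the trifluoromethyl group take no part in the bond changes as drawn. In the transition state of this ring opening, the carbonyl group is s-cis to the forming C5-C9 double bond. What does it take to break C5-C7?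

Each number in a solvent rests on single points at the gas-phase geometries, in electronic energy at B3LYP-D3(BJ)/def2-SVP, and is set against the gas phase; the barrier is counted from the minimum at the reactant end of the path; up to 0.5 kcal/mol counts as about the same. The calculation finds a barrier of 30.2 kcal/mol in the gas phase. For acetonitrile, the conductor-like model lowers the barrier by 1.4 kcal/mol; SMD lowers it by 0.8 kcal/mol. For toluene, the conductor-like model lowers the barrier by 0.7 kcal/mol; SMD lowers it by 0.1 kcal/mol: the second counts as about the same as in the gas phase. In the conductor-like model the barrier comes out 0.7 kcal/mol lower in acetonitrile than in toluene. Charges are IAO charges. The labelled atoms are C5, C9, C8 and C7, the carbons of the ring as drawn: C5-C7 breaks, C5-C9 rises to a double bond, C8-C7 rises to a double bond, and C9-C8 drops to a single bond. The labelled atoms bear about as much charge, whatever its sign, at the transition state as at the reactant end of the path. Of every 100 steps computed alike whose labelled atoms bear about as much charge, signs aside, at the transition state, acetonitrile in the conductor-like model lowers the barrier in 54, leaves it about the same in 33 and raises it in 13: this step is one of the 54 with the lower barrier; in SMD acetonitrile lowers this step's barrier.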